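Look at the groups on and next to the reacting atoms in this step: `O=[C:3]=[CH:2]Cl.C[C:5]1=[CH:8]C1>>C[C@:5]12C[C@H:8]1[C@H:2](Cl)[C:3]2=O`. The step drawn here, read from left to right, is a [2+2] cycloaddition of a ketene with an alkene to a cyclobutanone. What does each molecule bring? The ketene carries a chlorine and a hydrogen on C2, and C3 is its central carbon, double-bonded to the oxygen. The alkene is a methylcyclopropene, a three-membered ring with one methylene carbon. Its double bond is C5-C8, with a methyl group on C5 and a hydrogen on C8. Which bonds are new on the product side? C2-C8 forms, and C3-C5 forms. Which bonds are gone? C2-C3 drops to a single bond, and C5-C8 drops to a single bond. What do you have on the right? One bicyclic ketone, in which a four-membered ring and a three-membered ring share a bond. Its C5 has four carbon neighbours, and three stereocentres are drawn, at C5, C8 and C2. By reaction energy is meant the difference between the separate, relaxed molecules of the two sides; the energies are electronic, in the gas phase; the two levels differ in how the energy is computed, not in the structures: the geometries are those of B3LYP-D3(BJ)/def2-SVP. From M06-2X/def2-TZVP to ωB97M-V/def2-TZVP this step's reaction energy goes from -56.3 kcal/mol to -59.5 kcal/mol: the reaction energy shifts by -3.2 kcal/mol. Among the 85 steps counted for this class, the shift has its median at -2.9 kcal/mol; -3.6 kcal/mol to -2.5 kcal/mol holds eight of ten; this step is among those counted and lies inside that span. For a further step in this class, the reaction energy at ωB97M-V/def2-TZVP is estimated as the one at M06-2X/def2-TZVP less 2.9 kcal/mol, allowing 0.7 kcal/mol, as far as that span reaches from the median; that margin is on the change of level alone. On this step: -56.3 kcal/mol less 2.9 kcal/mol gives -59.2 kcal/mol, against -59.5 kcal/mol at ωB97M-V/def2-TZVP; the two values lie 0.3 kcal/mol apart, inside the margin.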